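`CO[c:5]1o[cH:7][cH:9][cH:4]1.FC(F)C[CH:6]=[O:1]`

Both reactions use the same aldehyde, `FC(F)C[CH:6]=[O:1]`, the same furan ring and the same two new bonds. The ring has five atoms: C5, C4, C9, C7 and the ring oxygen, which stands between C5 and C7. The aldehyde adds across those two ring carbons, with its carbon C6 going to C5 and its oxygen O1 going to C7. The methoxy case, drawn whole, is `CO[c:5]1o[cH:7][cH:9][cH:4]1.FC(F)C[CH:6]=[O:1]>>CO[C@:5]12O[C@H:7]([CH:9]=[CH:4]1)[O:1][C@H:6]2CC(F)F`. C5-C6 forms and C7-O1 forms in the same step. C6-O1 drops to a single bond, and C4-C9 rises to a double bond.

What differs is one group on the furan. The first member carries methoxy on C5, and the second, `CC(=O)N[c:5]1o[cH:7][cH:9][cH:4]1`, carries acetamido there. C5 gains a bond in this step, and the group stands directly on it. C7 lies across the ring oxygen from it.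

Three questions are open. How high is the barrier in each member? Does the group leave its mark at C5-C6, where it stands, or does it reach C7-O1 as well? Where does each reaction end?

Here the level is ωB97M-V/def2-TZVP//B3LYP-D3(BJ)/def2-SVP in the gas phase, energies are told in electronic energy and a barrier is measured from the separated molecules, save where something else is named. Each member's transition state is the exo one; the endo paths are not compared here. In the calculation, going from the methoxy member to the acetamido member lowers the barrier in electronic energy above the separated molecules at ωB97M-V/def2-TZVP//B3LYP-D3(BJ)/def2-SVP in the gas phase by 2.7 kcal/mol, from 24.6 kcal/mol to 21.9 kcal/mol.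

Now to the transition states, starting at C5, where the group stands. The bond orders are of Wiberg's kind, in the IAO basis, at B3LYP-D3(BJ)/def2-SVP. The optimised structures show 1.89 Å for C5-C6 and 2.05 Å for C7-O1 at the transition state of the methoxy member and 1.91 Å for C5-C6 and 2.00 Å for C7-O1 at the transition state of the acetamido member. Looking at C5-C6 and at the pair of new bonds, the two members are about the same in the C5-C6 distance, the mean share of their change in bond order that the two forming bonds have made and the synchronicity, all at the transition state.

The other end of the new ring comes next. C7 carries a hydrogen in both members. At that end, C7-O1 at the transition state of the acetamido member, 2.00 Å, is shorter than that bond at the transition state of the methoxy member, 2.05 Å. Within the methoxy member the two new bonds can be ranked: C5-C6 is further along than C7-O1 at the transition state of the methoxy member. Along the path from reactants to product, the transition state is central in both members.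

Then the products, `CO[C@:5]12[CH:4]=[CH:9][C@H:7]([O:1][C@H:6]1CC(F)F)O2` and `CC(=O)N[C@:5]12[CH:4]=[CH:9][C@H:7]([O:1][C@H:6]1CC(F)F)O2`, each with a bridged skeleton and the group still on C5. Comparing the two sides of each reaction, the reaction energy in electronic energy between the separate, relaxed molecules of the two sides at ωB97M-V/def2-TZVP//B3LYP-D3(BJ)/def2-SVP in the gas phase for the methoxy member, -4.8 kcal/mol, is lower than that for the acetamido member, -2.3 kcal/mol.

One further pair of barriers goes beside those: the barrier in electronic energy above the separated molecules at B3LYP-D3(BJ)/def2-SVP in the gas phase for the methoxy member, 21.3 kcal/mol, is higher than that for the acetamido member, 18.8 kcal/mol.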